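The step is drawn as `C/[N+:9]([CH2-:1])=[CH:3]/C.C[C:5](C)=[CH:8]C(F)F>>C[N:9]1[CH2:1][C:5](C)(C)[C@H:8](C(F)F)[C@@H:3]1C`. On the left, C1 is a methylene end with a formal negative charge, N9 has a formal positive charge and carries a methyl group, and C3 carries a methyl group and one hydrogen. In the alkene, C5 bears two methyl groups, while C8 bears one hydrogen and the difluoromethyl group. C5 has no hydrogen at all. Two bonds form, C3-C8 and C1-C5, and a ring of five atoms closes around N9. C3-N9 drops to a single bond, and C8-C5 drops to a single bond. In the neutral product, both methyl groups stay on C5, the difluoromethyl group stands on C8 next to the methyl-bearing C3, and C1 lies between N9 and C5. As drawn, from left to right, this step is a 1,3-dipolar cycloaddition of an azomethine ylide to an alkene. At the transition state the reacting atoms form a ring of five atoms, and its shape is exo.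

How high does this saddle point stand above the two separated molecules? How many figures can be quoted for that one saddle point, and which way does each move the answer? Where does the step end?

For what comes next, the level is ωB97M-V/def2-TZVP//B3LYP-D3(BJ)/def2-SVP in the gas phase, the energies are given in electronic energy and a barrier is counted from the separated molecules, unless something else is named. On that convention the calculation finds a barrier of 2.4 kcal/mol above the separated molecules, in electronic energy at ωB97M-V/def2-TZVP//B3LYP-D3(BJ)/def2-SVP in the gas phase. Zero-point energy is the next term to bring in, and the step then has a barrier of 4.6 kcal/mol above the separated molecules, in electronic energy with zero-point energy at ωB97M-V/def2-TZVP//B3LYP-D3(BJ)/def2-SVP in the gas phase.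

The enthalpy of activation is the enthalpy of the saddle point minus that of the separated molecules, where each enthalpy adds thermal energy and a pressure-volume term to the electronic and zero-point energy. For this saddle point the computed value is a barrier of 3.7 kcal/mol above the separated molecules, in enthalpy at ωB97M-V/def2-TZVP//B3LYP-D3(BJ)/def2-SVP in the gas phase.

Free energy comes next, and the calculation assigns the step a barrier of 19.0 kcal/mol above the separated molecules, in free energy (harmonic, 1 atm) at ωB97M-V/def2-TZVP//B3LYP-D3(BJ)/def2-SVP in the gas phase. Another choice concerns the low modes, and the step then shows a barrier of 18.8 kcal/mol above the separated molecules, in free energy (low modes after Grimme, 1 atm) at ωB97M-V/def2-TZVP//B3LYP-D3(BJ)/def2-SVP in the gas phase. The standard state is the remaining choice. With the harmonic modes, the computed figure is a barrier of 17.1 kcal/mol above the separated molecules, in free energy (harmonic, 1 M) at ωB97M-V/def2-TZVP//B3LYP-D3(BJ)/def2-SVP in the gas phase. With the low-mode treatment restored, the same saddle point has a barrier of 16.9 kcal/mol above the separated molecules, in free energy (low modes after Grimme, 1 M) at ωB97M-V/def2-TZVP//B3LYP-D3(BJ)/def2-SVP in the gas phase.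

The path ends with a reaction energy that comes to -52.1 kcal/mol between the minima at the two ends of the path, in electronic energy at B3LYP-D3(BJ)/def2-SVP in the gas phase. The same step shows a reaction energy that comes to -59.3 kcal/mol between the minima at the two ends of the path, in electronic energy at ωB97M-V/def2-TZVP//B3LYP-D3(BJ)/def2-SVP in the gas phase.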